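`CO[B:9](OC)[CH2:4]/[CH:7]=[CH:3]\C.FC(F)[CH:2]=[O:8]`

The ring in which the bonds change has six atoms at the saddle point, B9, C4, C7, C3, C2 and O8 in that sequence, and its shape there is a boat. It is assembled from the two molecules of this reaction: `CO[B:9](OC)[CH2:4]/[CH:7]=[CH:3]\C.FC(F)[CH:2]=[O:8]>>CO[B:9](OC)[O:8][C@@H:2](C(F)F)[C@H:3](C)[CH:7]=[CH2:4]`. On the left stands an allylic boronic ester. Boron B9 carries two methoxy groups and the methylene carbon C4; C4 is joined to C7, and C7 is double-bonded to C3, which bears a methyl group. That methyl group and C4 are drawn cis across the double bond. The partner is difluoroacetaldehyde, whose carbonyl carbon C2 is double-bonded to O8 and bears a hydrogen and a difluoromethyl group.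

Two atoms of the aldehyde meet two atoms of the ester: O8 meets boron, and C2 meets C3. A new carbon-carbon bond joins C2 to C3, a new boron-oxygen bond joins O8 to B9, and the bond from C4 to boron breaks. The double bond moves from the C3 end to the C4 end of the allyl unit, and the carbonyl becomes a single carbon-oxygen bond. The allyl unit was held to boron through C4 and is held to carbon through C3 in the product, so C4 ends as the terminal methylene of a vinyl group on C3. Boron ends with three oxygen atoms, those of its two methoxy groups and O8, and C2 and C3 are adjacent stereocentres as drawn. What does it cost to pass this saddle point?

Energies are electronic, at B3LYP-D3(BJ)/def2-SVP; the barrier is counted from the complex of the two partners; each number in a solvent rests on single points at the gas-phase geometries and is set against the gas phase; 0.5 kcal/mol or less counts as about the same. The calculation gives this step a barrier of 9.3 kcal/mol in the gas phase. The two methoxy groups on B9, the methyl group on C3 and the difluoromethyl group on C2 stand outside the ring of reacting atoms. In the conductor-like model acetonitrile lowers the barrier by 0.1 kcal/mol and toluene leaves it unchanged to the tenth of a kcal/mol: both count as about the same as in the gas phase. In SMD acetonitrile leaves the barrier unchanged to the tenth of a kcal/mol and toluene raises it by 0.2 kcal/mol: both count as about the same as in the gas phase. Which of the two continuum models is used, the conductor-like one or SMD, moves the barrier by no more than 0.5 kcal/mol for either solvent. By charge is meant the IAO charge. The labelled atoms are boron B9, the allyl carbons C4, C7 and C3, the carbonyl carbon C2 and the carbonyl oxygen O8; at them C3-C2 forms, B9-O8 forms, C4-B9 breaks, C7-C4 rises to a double bond, C3-C7 drops to a single bond and O8-C2 drops to a single bond. At the transition state the labelled atoms bear 0.22 e less charge, signs aside, than at the reactant end of the path. Of every 100 steps computed alike whose labelled atoms bear over 0.10 e less charge, signs aside, at the transition state, acetonitrile in the conductor-like model lowers the barrier in 31, leaves it about the same in 35 and raises it in 34: this step is one of the 35 with about the same barrier; in SMD acetonitrile leaves this step's barrier about the same.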